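`[CH:3]#[N+:5][NH-:8].CC[C:4](C)=[CH2:7]`

Groups at the reacting atoms, as drawn: C4 carries a methyl group and an ethyl group, C7 next to it is a bare methylene end, C3 carries one hydrogen, N8 carries one hydrogen, and N5 between them carries neither hydrogen nor carbon group. The whole step: `[CH:3]#[N+:5][NH-:8].CC[C:4](C)=[CH2:7]>>CC[C@:4]1(C)[CH:3]=[N:5][NH:8][CH2:7]1`. The step drawn here, read from left to right, is a 1,3-dipolar cycloaddition of a nitrile imine to an alkene.

The nitrile imine, `[CH:3]#[N+:5][NH-:8]`, is a chain of three heavy atoms, C3, N5 and N8. C3 is triply bonded to N5, and N5 is singly bonded to N8. N5 has the formal plus charge, N8 the formal minus charge, and the molecule is neutral overall. Its two hydrogens are its sole substituents, one on each end of the chain. The alkene, `[CH2:7]=[C:4](C)CC`, has its double bond between C4 and C7, with C4 as the disubstituted end.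

The pairing as drawn puts the carbon end of the chain on the disubstituted alkene carbon and the nitrogen end on the methylene end. The C3-C4 bond forms and the N8-C7 bond forms, in the same step. C3-N5 drops to a double bond, and C4-C7 drops to a single bond. Every atom of both molecules ends up in the one product.

That product, `CC[C@:4]1(C)[CH:3]=[N:5][NH:8][CH2:7]1`, has a new five-membered ring with two adjacent nitrogens. C4 now bears four different groups and is a stereocentre, drawn as one configuration. N8 now bears a ring methylene, and no formal charge remains.

Barriers from the separated molecules, in electronic energy, in the gas phase, on geometries optimised at B3LYP-D3(BJ)/def2-SVP. -6.3 kcal/mol: by so much this step's barrier moves from B3LYP/def2-SVP, 14.5 kcal/mol, to B3LYP-D3(BJ)/def2-SVP, 8.2 kcal/mol. Its class, 173 steps computed alike, has a median of -6.6 kcal/mol for that change, with eight of ten from -7.9 kcal/mol to -5.7 kcal/mol: this step lies inside that span. A next step of this class computed alike: its barrier at B3LYP/def2-SVP plus the class's median, give or take 1.3 kcal/mol, is what to expect at B3LYP-D3(BJ)/def2-SVP: it held in eight of ten or more of these steps. On this step itself 14.5 kcal/mol with the median added gives 7.9 kcal/mol, 0.3 kcal/mol from the 8.2 kcal/mol at B3LYP-D3(BJ)/def2-SVP: within that allowance.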